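A: Start with the groups that sit next to the ruthenium in this step: `COC[C@@]12CC[C:6](=[O:3])[C@]1(OC)[C@H]2[C@@]1(C)O[C@@H]1CC=C(C)C.[RuH2:1]<-1<-2(<-[P](C)(CC[NH:5]2CC[P]1(C)C)C)<-[C-]#[O+]>>COC[C@@]12CC[C@@H:6]([O-:3])[C@]1(OC)[C@H]2[C@@]1(C)O[C@@H]1CC=C(C)C.[RuH+:1]<-1<-2(<-[P](C)(CC[NH:5]2CC[P]1(C)C)C)<-[C-]#[O+]`

B: At the start Ru1 carries carbon monoxide and an amine pincer with two dimethylphosphino arms. Ru1 also carries the hydrogen H1, and the pincer nitrogen N5 carries the hydrogen H5.

A: The other partner has O3 on C6, in a five-membered ring fused to a three-membered ring. The ring carbon beside C6 carries a methoxy group, and a ring fusion carbon carries a methoxymethyl group. The three-membered ring also bears an epoxide, and the epoxide bears a methyl group and an alkene side chain.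

B: What happens here is the shift of a hydride from a pincer complex of ruthenium to a carbonyl group, as far as the ion pair.

A: By the drawing, C6-H1 forms, and Ru1-H1 breaks. After the step, C6 carries both the former H1 and O3, O3 bears the negative charge, and Ru1 bears the positive charge.

B: Both geometries and energies were taken from OrbMol v2, a neural network potential.

A: The drawing leaves questions open. How do the partners lie before the step? How far has H1 travelled at the saddle point? Does H5 on N5 take part there? And does H1 leave Ru1 entirely after the step?

B: At the start the two molecules form a single complex. No bond lengths are given for the start and the end, as too few were checked.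

A: Then go to the saddle point.

B: C6-H1 stands at 1.63 Å at the saddle, and at the saddle point Ru1-H1 measures 1.77 Å. The angle Ru1-H1-C6 is 137° at the saddle. O3-C6 measures 1.25 Å in the transition structure.

A: And what about the pincer nitrogen and H5?

B: O3···H5 stands at 1.84 Å at the saddle point, and N5-H5 is 1.03 Å at the saddle. At the transition state the angle N5-H5-O3 comes to 151°. Ru1-N5 is 2.18 Å at the saddle.

A: What do we find after the step?

B: The step ends at an ion pair, in which O3 is held by H5 on N5. Though it is not drawn, at the end H1 is still held by Ru1 as well.

A: OrbMol v2 approximates ωB97M-V/def2-TZVPD; a small network taught at that level on like steps corrected its electronic energies.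

B: Electronic energies hold no zero-point energy, while a hydrogen moves in this step.

A: The scale is gas-phase electronic energy, from the starting form.

B: The step has a barrier that comes to 10.0 kcal/mol.

A: The barrier counts from a single conformer and arrangement of the partners, and a lower one may exist.

B: The second minimum sits 4.6 kcal/mol above the first. The ion pair has a barrier of 5.4 kcal/mol for the way back.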